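I read the step from its structures: `FC(F)[C:9]#[N+:5][S-:3].c1coc([CH:4]=[O:8])n1>>FC(F)[C:9]1=[N:5][S:3][O:8][C@@H:4]1c1ncco1`. C9 carries a difluoromethyl group and is bonded to N5. N5 is bonded to the terminal sulfur S3. N5 has the formal positive charge and S3 the formal negative one. C4 is an aldehyde carbon: it holds O8, one hydrogen and a five-membered ring with one oxygen and one nitrogen. That ring is attached through its carbon between the oxygen and the nitrogen. Two bonds form: C9-C4 and S3-O8. C4-O8 drops to a single bond. C9-N5 is drawn triple on the left and double on the right. The product holds a five-membered ring of C9, N5, S3, O8 and C4.

As drawn, from left to right, this step is a 1,3-dipolar cycloaddition of a nitrile sulfide to a carbonyl group. This way round is one of two ways in which these two partners could add; calculation alone does not settle which way such partners take in an experiment.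

Now I want numbers. How high is the barrier? What does a change of level do to it? I fix the structures next. The saddle point and the minima on both sides were optimised at B3LYP-D3(BJ)/def2-SVP. Every other level here is a single point on those geometries. The setting, unless another is named: electronic energy, B3LYP-D3(BJ)/def2-SVP, the gas phase, with a barrier measured from the separated molecules.

I take the shifts now. I change the basis set alone and keep the functional. Set against B3LYP-D3(BJ)/def2-SVP, B3LYP-D3(BJ)/6-31G(d)//B3LYP-D3(BJ)/def2-SVP moves the barrier, counted from the separated molecules, by 0.7 kcal/mol: the two values count as about the same; both barriers are in electronic energy in the gas phase. Then I change the functional as well. Set against B3LYP-D3(BJ)/def2-SVP, M06-2X/6-31G(d)//B3LYP-D3(BJ)/def2-SVP raises the barrier, counted from the separated molecules, by 4.0 kcal/mol; both barriers are in electronic energy in the gas phase. Now I turn to the barriers themselves, in that same order. One set of structures, the saddle point and the minima on both sides as optimised at B3LYP-D3(BJ)/def2-SVP, gives a barrier in electronic energy above the separated molecules in the gas phase of 8.5 kcal/mol at B3LYP-D3(BJ)/def2-SVP, 9.2 kcal/mol at B3LYP-D3(BJ)/6-31G(d) and 12.5 kcal/mol at M06-2X/6-31G(d).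

One question remains. How much energy does the step release at each of these levels? The calculation starts me off with a reaction energy of -21.7 kcal/mol at B3LYP-D3(BJ)/def2-SVP in the gas phase, in electronic energy, between the separate, relaxed molecules of the two sides. Next I write down a reaction energy of -22.4 kcal/mol at B3LYP-D3(BJ)/6-31G(d)//B3LYP-D3(BJ)/def2-SVP in the gas phase, in electronic energy, between the separate, relaxed molecules of the two sides. I finish with a reaction energy of -28.5 kcal/mol at M06-2X/6-31G(d)//B3LYP-D3(BJ)/def2-SVP in the gas phase, in electronic energy, between the separate, relaxed molecules of the two sides.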